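`CC(=O)[N-:1][N+:2](C)=[CH2:3].CO[C:7]#[CH:4]`

An acetyl group sits on N1 and a methyl group on N2 of `CC(=O)[N-:1][N+:2](C)=[CH2:3]`, and C3, bonded to N2, is a methylene end. A methoxy group sits on C7 of `CO[C:7]#[CH:4]`, and C4, the other alkyne carbon, is the terminal one. The reaction as drawn is `CC(=O)[N-:1][N+:2](C)=[CH2:3].CO[C:7]#[CH:4]>>CO[C:7]1=[CH:4][N:1](C(C)=O)[N:2](C)[CH2:3]1`. The step drawn here, read from left to right, is a 1,3-dipolar cycloaddition of an azomethine imine to an alkyne.

Which formal charges does the drawing carry? N1 bears a negative charge and N2 a positive one, while the alkyne is neutral. The product is drawn with no formal charge on any atom.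

Which bonds are new? C3 joins C7 in the new bond C3-C7, and N1 joins C4 in the new bond N1-C4.

What sits at the ends of these bonds? C3 carries two hydrogens and C7 the methoxy oxygen; N1 carries the carbonyl carbon of the acetyl group and C4 one hydrogen.

Which drawn bonds change their order? C3-N2 drops to a single bond. C7-C4, a triple bond in the alkyne, is a double bond in the product.

What ring results? The product `CO[C:7]1=[CH:4][N:1](C(C)=O)[N:2](C)[CH2:3]1` has a five-membered ring of C7, C4, N1, N2 and C3.

The zero of every barrier is the separated molecules; the geometries are those optimised in the gas phase, and a solvent model enters by single-point energies on them; the level is B3LYP-D3(BJ)/def2-SVP throughout, and the kind of energy is electronic. This step's barrier is 11.4 kcal/mol in a conductor-like polarizable continuum model of acetonitrile and 10.3 kcal/mol in the SMD (solvation model based on density) continuum model of acetonitrile; that makes a shift of -1.1 kcal/mol. Taking the 207 counted steps of the class together, the median shift of the barrier is -0.7 kcal/mol; eight of ten lie between -1.3 kcal/mol and -0.3 kcal/mol; this step, itself counted, lies within that span. Should a further step of the class come up, take 0.7 kcal/mol off its barrier in the conductor-like model of acetonitrile to estimate the one in the SMD model of acetonitrile; that estimate has a margin of 0.6 kcal/mol, the span's greatest distance from the median; the margin is as wide as the shift scatters in the class and says nothing of a model's accuracy; more than half of the median shift is margin here (0.6 kcal/mol of 0.7 kcal/mol): the direction carries to a further step, the size much less so. With this step's own numbers the rule reads 11.4 kcal/mol less 0.7 kcal/mol, or 10.7 kcal/mol; in the SMD model of acetonitrile the calculation finds 10.3 kcal/mol, and that leaves 0.4 kcal/mol, inside the margin; without the 0.7 kcal/mol of the rule the gap is 1.1 kcal/mol.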